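Which bonds are made and broken in `CC(=O)c1ccc(/[N:6]=[C:8](\C)[N-:1][N+:9]#[C:5]C)cc1>>CC(=O)c1ccc(-[n:6]2[c:5](C)[n:9][n:1][c:8]2C)cc1`, and how high is the barrier of this step?

The step drawn here, read from left to right, is a ring closure of an N-imidoyl nitrile imine to a 4H-1,2,4-triazole.

One new bond forms, C5-N6, and no bond breaks. Start with the reactant, an open chain of five atoms that carry the change. N6 is joined to C8 by a double bond, C8 to N1 by a single bond, N1 to N9 by a single bond, and N9 to C5 by a triple bond. N1 carries a formal negative charge and N9 a formal positive charge. C5 bears a methyl group, and C8 bears another. N6 bears a benzene ring, and that ring has an acetyl group in the para position. C5 has two bonded partners in the reactant, N9 and its methyl carbon; N6 also has two, C8 and the benzene ring.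

In the product, C5-N6 closes a ring of five atoms, and each of these two atoms has three bonded partners. Written with localised bonds, the product has N1-C8 risen to a double bond and C8-N6 dropped to a single bond, while C5-N9, drawn triple in the reactant, is drawn double. The formal charges on N1 and N9 are gone, and the product is drawn neutral at every atom.

Every barrier here is an electronic energy at B3LYP-D3(BJ)/def2-SVP; barriers are heights above the reactant at its lowest located minimum; the geometries are those optimised in the gas phase, and a solvent model enters by single-point energies on them. This step has a barrier of 5.4 kcal/mol in the gas phase and one of 5.8 kcal/mol in a conductor-like polarizable continuum model of toluene: the change of medium shifts the barrier by +0.4 kcal/mol. In the class as counted, 44 steps, the median of the shifts is +0.5 kcal/mol, and +0.2 kcal/mol to +0.8 kcal/mol is the span of eight in ten; this step is one of the counted; it lies within that span. Where a further step of this class comes in, its barrier in the gas phase plus 0.5 kcal/mol stands for the one in the conductor-like model of toluene, in most cases within 0.3 kcal/mol (so far does the span reach from its median); such a margin leaves the continuum model's own error aside; more than half of the median shift is margin here (0.3 kcal/mol of 0.5 kcal/mol): the direction carries to a further step, the size much less so. For the step at hand, 5.4 kcal/mol plus 0.5 kcal/mol gives 5.9 kcal/mol, beside 5.8 kcal/mol computed in the conductor-like model of toluene, so that 0.1 kcal/mol lies between the two, inside the margin; had nothing been added, 0.4 kcal/mol would lie between the two.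

How often such an estimate holds was counted on some computed cases of the class; for further cases it may hold less often.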